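Picture the forecaster looking at `C/[N:6]=[N:5]/[NH:2][CH:4](C)O` and at `[H]/[N:2]=[N:5]/[N:6](C)[CH:4](C)O`. The forecaster thought at once of a carbon group wandering along a chain of three nitrogens. What do the drawings say on their own? C4, the carbon that carries a hydroxyl group and a methyl group, is bonded to N2 on the left and to N6 on the right. The hydrogen on N2 stays where it is. With N5 in between, the reacting atoms form a ring of four atoms at the transition state.

How did the forecaster get to a barrier? It reasoned that a saturated carbon would bond poorly to both ends at once, so the shift should be costly as such. The forecaster argued that the oxygen on C4 would feed electrons into the emptying orbital, so that the migrating group should behave like a stabilised cation. It reasoned further that the three nitrogens would spread the negative charge between them, and it expected this to bring the cost down. From this ion-pair idea the forecaster inferred that both partial bonds to C4 would be stretched at the saddle point. The forecaster thought the methyl group on N6 would keep C4 away, so the new bond should be the longer of the two. The forecaster judged that both ends of the path would lie close in energy, and it expected the transition state to sit in the middle of the path.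

Now to the optimised structures, geometry before energy. You start from a C4-N2 distance of 1.46 Å at the reactant end of the path. Where is the new contact at the saddle point? The calculation finds a C4-N6 distance of 2.32 Å at the transition state. On that distance, the forecast of 2.22 Å for C4-N6 came out 0.10 Å too short, which counts as a hit. And the old bond? The same structure has a C4-N2 distance of 2.50 Å. The forecast of 2.15 Å for C4-N2 came out 0.35 Å too short. The guess that the new bond would be the longer of the two did not hold.

How far have the two bonds come? A word on the measures: the bond orders are of Wiberg's kind, in the IAO basis and the charges are IAO charges, at B3LYP-D3(BJ)/def2-SVP. By these measures C4-N6 has covered 34% of the way to its product bond order at the transition state, while C4-N2 has covered 79% of the way to its product bond order. Across the pair, the two forming and breaking bonds have made 56% of their change in bond order on average. As to where the saddle point lies on the path, the blind forecast that the transition state would be central holds: this is a central transition state.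

That leaves the height of the climb. You need the convention before any energy: what follows is electronic energy at ωB97M-V/def2-TZVP on geometries from B3LYP-D3(BJ)/def2-SVP in the gas phase wherever nothing else is named, with each barrier counted from the minimum at the reactant end of the path. The product end comes with a reaction energy of 10.0 kcal/mol in electronic energy between the minima at the two ends of the path at ωB97M-V/def2-TZVP//B3LYP-D3(BJ)/def2-SVP in the gas phase. At this level, these two minima lie further apart in energy than the forecaster guessed. For the saddle point itself the computed result is a 67.3 kcal/mol barrier in electronic energy above the minimum at the reactant end of the path at ωB97M-V/def2-TZVP//B3LYP-D3(BJ)/def2-SVP in the gas phase. Here is the verdict for your notes: the blind forecast of 36.0 kcal/mol for the barrier in electronic energy above the minimum at the reactant end of the path at ωB97M-V/def2-TZVP//B3LYP-D3(BJ)/def2-SVP in the gas phase came out 31.3 kcal/mol too low.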